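We begin at the reactant end of the path, with both molecules as drawn and every bond still in its place. Here is the whole step on the board: `CCC(=O)[N-:3][N+:6](C)=[CH2:1].FC(F)C[C:2]#[CH:7]>>CCC(=O)[N:3]1[N:6](C)[CH2:1][CH:7]=[C:2]1CC(F)F`. Let us read the left molecule along its chain. The carbonyl carbon carries an ethyl group and is bonded to N3, and N3 bears the formal negative charge. Next to N3 stands N6, which bears the formal positive charge, a methyl group and a double bond to the methylene carbon C1. The right molecule is a terminal alkyne: C7 carries the hydrogen, and C2 carries the chain that ends in the difluoromethyl group.

Two bonds form. C1-C7 is a new bond between the methylene carbon and the terminal alkyne carbon, and N3-C2 is a new bond between the negatively charged nitrogen and the inner alkyne carbon. In the drawing, C1-N6 drops to a single bond and C7-C2 goes from a triple to a double bond. The drawn product holds a five-membered ring with both nitrogens side by side in it. The step drawn here, read from left to right, is a 1,3-dipolar cycloaddition of an azomethine imine to an alkyne.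

To walk the path we fix our terms. The level is B3LYP-D3(BJ)/def2-SVP in the gas phase, the energies are given in electronic energy and a barrier is counted from the complex of the two partners, unless something else is named. Bond orders are Wiberg bond orders in the IAO basis and charges are IAO charges.

Now we watch C1-C7 and N3-C2 on the climb: once 25% of the stretch of the path in which the bonds change lies behind, the electronic energy at B3LYP-D3(BJ)/def2-SVP in the gas phase has come to 13.4 kcal/mol above the complex of the two partners; C1-C7 measures 2.16 Å (bond order 0.32), N3-C2 measures 2.54 Å (0.16). Where does the transition state lie? The transition state lies at 28% of the stretch of the path in which the bonds change. How high is the barrier there? The calculation gives a barrier that comes to 13.6 kcal/mol above the complex of the two partners, in electronic energy at B3LYP-D3(BJ)/def2-SVP in the gas phase. Beside it stands a barrier that comes to 16.0 kcal/mol above the complex of the two partners, in electronic energy at ωB97M-V/def2-TZVP//B3LYP-D3(BJ)/def2-SVP in the gas phase. Which of the two new bonds has come further at the transition state? At the transition state, N3-C2 is less advanced than C1-C7.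

Do the two bonds change together or one after the other? Along the path C1-C7 changes before N3-C2. By which point of the stretch has each bond gone through the middle of its change? C1-C7 has made half of its change by 34% of the stretch of the path in which the bonds change, and N3-C2 has made half of its change by 58% of that stretch. The path has a single stage.

We return to C1-C7 and N3-C2 once more: once 100% of the stretch of the path in which the bonds change lies behind, the electronic energy at B3LYP-D3(BJ)/def2-SVP in the gas phase has come to 38.7 kcal/mol below the complex of the two partners; C1-C7 measures 1.52 Å (bond order 1.01), N3-C2 measures 1.48 Å (0.95). The point at 100% of that stretch is not the path's end: its energy stands 9.9 kcal/mol above the minimum at the product end of the path. For the step as a whole we note a reaction energy of -48.6 kcal/mol between the minima at the two ends of the path, in electronic energy at B3LYP-D3(BJ)/def2-SVP in the gas phase.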